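Question: for the ring closure `[H]/[N:5]=[N+:2](\C(=C)CC)[CH2-:8]>>C=C(CC)[N:2]1[NH:5][CH2:8]1`, how does the calculated barrier move when the level of theory is changed while the geometries are kept?

Answer. The structures as drawn come before any number. In the reactant `[H]/[N:5]=[N+:2](\C(=C)CC)[CH2-:8]` the central nitrogen N2 carries a formal positive charge and holds three neighbours: the methylene carbon C8, which carries the formal negative charge, the nitrogen N5, to which it is drawn with a double bond, and a vinylic carbon. That vinylic carbon bears a terminal methylene group and an ethyl group, and it takes no part in the bond changes. N5 carries a single hydrogen. C8 and N5 are both attached to N2 and have no bond to each other. In the product `C=C(CC)[N:2]1[NH:5][CH2:8]1` they are joined, and both formal charges are gone. The bond C8-N5 forms, and N2-N5 drops to a single bond. At the saddle point the reacting atoms N2, N5 and C8 form a ring of three atoms.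

The saddle point and the minima on both sides of it were optimised at B3LYP-D3(BJ)/def2-SVP, and every other level enters as a single point on those geometries. Two things are open. Which way does the barrier go at each of the other levels, and by how much? How high is it at each of them?

The convention for the energies is needed at this point: the level is B3LYP-D3(BJ)/def2-SVP in the gas phase and the energies are given in electronic energy, unless something else is named; a barrier is counted from the minimum at the reactant end of the path.

The shifts are taken in turn, beginning with the level nearest in name to the geometry's own. The calculation gives that going from B3LYP-D3(BJ)/def2-SVP to B3LYP/def2-SVP//B3LYP-D3(BJ)/def2-SVP, in electronic energy in the gas phase, moves the barrier, counted from the minimum at the reactant end of the path, by 0.8 kcal/mol, which counts as about the same. Next in the order of names, going from B3LYP-D3(BJ)/def2-SVP to M06-2X/def2-TZVP//B3LYP-D3(BJ)/def2-SVP, in electronic energy in the gas phase, raises the barrier, counted from the minimum at the reactant end of the path, by 2.3 kcal/mol. For the remaining level, going from B3LYP-D3(BJ)/def2-SVP to ωB97M-V/def2-TZVP//B3LYP-D3(BJ)/def2-SVP, in electronic energy in the gas phase, raises the barrier, counted from the minimum at the reactant end of the path, by 1.1 kcal/mol.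

The barriers themselves come in the same order of levels. The calculation gives that, with the saddle point and the minima on both sides kept as optimised at B3LYP-D3(BJ)/def2-SVP, the barrier in electronic energy above the minimum at the reactant end of the path in the gas phase comes to 34.1 kcal/mol at B3LYP-D3(BJ)/def2-SVP, 33.3 kcal/mol at B3LYP/def2-SVP, 36.5 kcal/mol at M06-2X/def2-TZVP and 35.3 kcal/mol at ωB97M-V/def2-TZVP.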